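`CC[C:8](=[O:2])/[C:6](c1ccoc1)=[C:4](/C)[O:1][C:9](C)=O`

O2-C9 has to be made and O1-C9 has to be broken in `CC[C:8](=[O:2])/[C:6](c1ccoc1)=[C:4](/C)[O:1][C:9](C)=O>>CC/[C:8]([O:2][C:9](C)=O)=[C:6](\c1ccoc1)[C:4](C)=[O:1]`. As drawn, from left to right, this step is a 1,5-shift of an acyl group between the two oxygens of an enol ester of a 1,3-dicarbonyl compound.

What stands at the reacting atoms in the reactant? C4 bears a methyl group and O1, and is double-bonded to C6. O1 joins C4 to C9, the carbonyl carbon of an acetyl group. C9 also bears a methyl group and a carbonyl oxygen that has no label. C6 bears a furan ring, joined through a ring carbon that is not adjacent to the ring oxygen, and is singly bonded to C8. C8 is a ketone carbon: it bears an ethyl group and is double-bonded to O2.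

Which other bonds change? There are four, and each shows in the drawn structures. C8-C6 rises to a double bond. C4-O1 rises to a double bond. O2-C8 drops to a single bond. C6-C4 drops to a single bond.

What is new in the product? The acetyl group now stands on O2. C8 bears the ester oxygen O2 beside its ethyl group, and C4 is a ketone carbon that bears the methyl group.

What stays as drawn? The furan ring remains on C6, and the methyl and ethyl groups remain on their carbons. C9 keeps its methyl group and its unlabelled carbonyl oxygen. Both molecules hold the same atoms, and the furan ring is the only ring in either.

Counted from the reactant at its lowest located minimum: electronic energies, gas phase, geometries from B3LYP-D3(BJ)/def2-SVP throughout. At M06-2X/def2-TZVP this step's barrier is 16.0 kcal/mol, at ωB97M-V/def2-TZVP 13.7 kcal/mol: a move by -2.3 kcal/mol. In its class, 160 steps computed alike, the same change comes to -2.1 kcal/mol in the median and to between -2.6 kcal/mol and -1.7 kcal/mol in eight of ten: this step lies inside that span. The barrier at M06-2X/def2-TZVP with the class's median added came within 0.5 kcal/mol of the barrier at ωB97M-V/def2-TZVP in eight of ten or more of these steps: allow for as much on a next step of the class. For this step the sum is 13.9 kcal/mol and the barrier at ωB97M-V/def2-TZVP 13.7 kcal/mol: 0.2 kcal/mol apart, within the allowance.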